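The reaction as drawn, `C/[C:9]([CH3:10])=[CH:1]/[N-:7][N+:8]#[C:5]C1CC1>>C[C:9](=[CH2:10])/[CH:1]=[N:7]\[N:8]=[CH:5]\C1CC1`, places a cyclopropyl group on C5, which is triply bonded to N8. N8 bears a formal positive charge and N7 a formal negative charge. N7 is joined to C1, a carbon with one hydrogen, and C1 is double-bonded to C9. C9 carries two methyl groups, and the one built on C10 holds H10. The step drawn here, read from left to right, is a [1,6] shift of hydrogen from a methyl group, cis to the dipole on the far carbon of the vinyl group, to the nitrile carbon of an N-vinyl nitrile imine, giving an azine. This shift is one of two rival steps of this nitrile imine, and this calculation does not show it to beat the other, ring closure to a 4H-pyrazole.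

One hydrogen, H10, moves from C10 to C5: H10-C5 forms and H10-C10 breaks. In the same step, C10-C9 rises to a double bond, C9-C1 drops to a single bond, and C1-N7 rises to a double bond. N8-C5 is drawn triple in the reactant and double in the product, and the formal charges on N7 and N8 are gone.

What are the lengths of the two bonds to H10 at the saddle point? The bond that breaks starts with H10-C10 measuring 1.10 Å at the reactant end of the path, and the bond that forms ends with H10-C5 measuring 1.10 Å at the product end of the path. The optimised saddle point, with a single imaginary frequency of 1269i cm-1, has lengths of 1.37 Å for H10-C5 and 1.35 Å for H10-C10 at the transition state. Bond orders are Wiberg bond orders in the IAO basis and charges are IAO charges, at B3LYP-D3(BJ)/def2-SVP. Which of the two bonds to H10 has come further? The calculation finds an H10-C5 bond order of 0.43 at the transition state and an H10-C10 bond order of 0.49. H10-C10 and H10-C5 are about equally far along at the transition state. The two forming and breaking bonds have made 48% of their change in bond order on average at the transition state, and this is a central transition state. The path has a single stage.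

What has happened in the atoms between C10 and C5? The structure has a C10-C9 bond order of 1.28 at the transition state, a C1-N7 bond order of 1.33 and a C9-C1 bond order of 1.48. Toward the nitrile carbon stand an N8-C5 bond order of 1.91 and an N7-N8 bond order of 1.38. Does the charge on the moving hydrogen change on the way to the saddle point? The computed values are 0.13 e on H10 at the reactant end of the path and 0.13 e on H10 at the transition state.

How high is the climb, and where does the step end? Unless something else is named, an energy here is an enthalpy at B3LYP-D3(BJ)/def2-TZVP on geometries from B3LYP-D3(BJ)/def2-SVP in the gas phase and a barrier is counted from the reactant at its lowest located minimum. The calculation gives a barrier that comes to 22.5 kcal/mol in enthalpy above the reactant at its lowest located minimum at B3LYP-D3(BJ)/def2-TZVP//B3LYP-D3(BJ)/def2-SVP in the gas phase. For the complete step it yields a reaction energy that comes to -19.3 kcal/mol in enthalpy between the reactant and the product, each at its lowest located minimum at B3LYP-D3(BJ)/def2-TZVP//B3LYP-D3(BJ)/def2-SVP in the gas phase.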